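Question: how does `CC1(C)[CH2:4][O:8]1` give up dihydrogen from its ring methylene carbon, how high is the barrier, and what does the transition state look like?

On seeing the structures, the forecaster thought of a one-carbon elimination in which both hydrogens of C4 would depart as a pair. The forecaster pictured C4 as a divalent carbon afterwards, and it reasoned that donation from the neighbouring oxygen O8 would steady it. The forecaster judged the two methyl groups on the other ring carbon to be spectators. The extrusion was expected to be very costly, because two strong bonds to hydrogen would have to give way while the new bond would have to form through a tight three-centre arrangement. The forecaster argued that the oxygen lone pair and the already bent small ring should take something off that cost. Since the products were expected to lie high in energy, the forecaster concluded that the transition state should be late. The forecaster inferred that the bond between the hydrogens should then be almost made, and it reasoned that the bonds from carbon to hydrogen should be substantially stretched. The two hydrogens were expected to depart unevenly, with one staying closer to C4.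

As drawn, the step is `CC1(C)[O:8][CH2:4]1>>CC1(C)[O+:8]=[C-:4]1.[H][H]`. H4a-H4b forms, while C4-H4a breaks and C4-H4b breaks. C4, H4a and H4b make up the three-membered ring of the saddle point, and O8 stands outside it.

Geometry comes next. The optimised reactant has a C4-H4a distance of 1.10 Å at the reactant end of the path and a C4-H4b distance of 1.10 Å. At the saddle point the calculation finds an H4a-H4b distance of 1.04 Å at the transition state; the forecast of 0.95 Å for H4a-H4b was 0.09 Å too short, which counts as a hit. The hydrogen that moves away from carbon shows a C4-H4a distance of 1.71 Å. On this bond, the forecast of 1.45 Å for C4-H4a was 0.26 Å too short. Its partner stays at a C4-H4b distance of 1.18 Å. The structure has a single imaginary frequency of 1193i cm-1, and of the stretching of the three forming and breaking bonds in the imaginary mode, H4a-H4b makes up 53%.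

Now the energy. A word on convention: what follows is electronic energy at M06-2X/def2-TZVP on geometries from B3LYP-D3(BJ)/def2-SVP in the gas phase wherever nothing else is named, with each barrier counted from the minimum at the reactant end of the path. The other two methods give a 91.4 kcal/mol barrier in electronic energy above the minimum at the reactant end of the path at B3LYP-D3(BJ)/def2-SVP in the gas phase and a 95.0 kcal/mol barrier in electronic energy above the minimum at the reactant end of the path at ωB97M-V/def2-TZVP//B3LYP-D3(BJ)/def2-SVP in the gas phase. The climb to the saddle point comes out as a 98.1 kcal/mol barrier in electronic energy above the minimum at the reactant end of the path at M06-2X/def2-TZVP//B3LYP-D3(BJ)/def2-SVP in the gas phase. The blind forecast of 86.0 kcal/mol for the barrier in electronic energy above the minimum at the reactant end of the path at M06-2X/def2-TZVP//B3LYP-D3(BJ)/def2-SVP in the gas phase was 12.1 kcal/mol too low. The whole step has a 71.4 kcal/mol reaction energy in electronic energy between the minima at the two ends of the path at M06-2X/def2-TZVP//B3LYP-D3(BJ)/def2-SVP in the gas phase.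

What remains is how far the bonds have come. For this, the charges are IAO charges and the bond orders are of Wiberg's kind, in the IAO basis, at B3LYP-D3(BJ)/def2-SVP. In these terms H4a-H4b stands at 27% of its change in bond order at the transition state, C4-H4a stands at 37% of its change in bond order and C4-H4b stands at 30% of its change in bond order. The bond to oxygen appears as C4-O8 with a bond order of 1.16. Over the reacting bonds, the three forming and breaking bonds have made 31% of their change in bond order on average. As to where the saddle point lies along the path, the blind forecast that the transition state would be late does not hold: the transition state is early.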